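The forecaster thought of a very good polar match on seeing the two partners. The reaction as drawn is `C1[C@@H]([C@](C)(C[C@@H]2C1=C(C(=O)N2)C)C=C)[C:2](=[CH2:7])C(=O)OC.C[N:3]([CH2:5])C>>C=C[C@@]1([C@@H]([C:2](C(=O)OC)[CH2:7][CH2:5][N:3](C)C)CC2=C(C(=O)N[C@@H]2C1)C)C`. In kind, the step is an addition of a carbon radical at the methylene carbon of an alkene that bears a carbonyl group. In the substrate C2 carries the ester group and a ring carbon, and C7 is the methylene carbon double-bonded to C2. In the dimethylaminomethyl radical C5 is a methylene carbon on N3, and N3 bears two methyl groups. One bond forms, C7-C5, and C2-C7 falls to a single bond. The product is drawn with its radical on C2.

The forecaster reasoned that the lone pair on N3 made the radical at C5 strongly nucleophilic. It reasoned that the ester group lowered the acceptor orbital of the alkene and put its largest coefficient on C7. It expected charge to flow from the radical partner into the alkene at the saddle point, and it expected that flow to lower the barrier. The forecaster judged that attack at C7 would avoid the ring substituent on C2. It reasoned that a carbon-carbon sigma bond in place of a pi bond would make the step strongly exothermic. The forecaster concluded that the transition state should be early, and it expected a long forming bond. The forecaster assumed that the two partners would be bound to each other by dispersion and weak contacts with the large substrate. It expected part of that binding to be lost at the geometry needed for attack, and that loss should raise the barrier.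

Now the structures from the calculation, beginning with the new bond. The optimised structure shows a C7-C5 length of 2.42 Å at the transition state. The forecast of 2.35 Å for C7-C5 was 0.07 Å too short. Next to that stands C7-C5 at 1.55 Å at the path's product end. The alkene of the substrate shows a C2-C7 separation of 1.33 Å at the reactant end of the path, C2-C7 at 1.35 Å at the saddle point and C2-C7 at 1.49 Å at the path's product end. On the side of the radical partner there is N3-C5 at 1.38 Å at the start of the path, N3-C5 at 1.37 Å in the transition structure and N3-C5 at 1.45 Å at the product end.

For the energies, counting starts at the two partners' complex, in gas-phase electronic energy. Both energies and geometries were taken from OrbMol v2, a neural network potential. The whole step comes with a -20.9 kcal/mol reaction energy between the path's two minima. Attack of C5 on C7 faces a barrier that comes to 5.4 kcal/mol. The blind guess of 6.0 kcal/mol for the barrier came out 0.6 kcal/mol too high. The start is one located arrangement of the partners, in one conformer, which need not be the lowest. The potential was trained to match ωB97M-V with def2-TZVPD.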